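We put the step on the board and read it from left to right: `O=[c:8]1[o:1][c:3](-c2cccc(-c3ncco3)c2)[n:6][s:2]1>>O=[C:8]=[O:1].c1cc(-c2ncco2)cc([C:3]#[N+:6][S-:2])c1`.

The forecaster judged the oxazolyl substituent on the aryl group to be electronically remote, and it reasoned that this ring would behave like any generic aryl-substituted one. The forecaster reasoned that rings of this kind would be thermally robust, and it inferred its figure for the barrier from that robustness.

Let us read the drawing with our own eyes before we go on. The five-membered ring runs O1, C3, N6, S2, C8 and back to O1, with a carbonyl oxygen outside the ring on C8 and the aryl group on C3. Two ring bonds must break, C3-O1 and S2-C8. On the right, C8 keeps both its oxygens as carbon dioxide. The atoms C3, N6 and S2 stay joined in a chain, drawn with a triple bond between C3 and N6, a positive charge on N6 and a negative charge on S2.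

The step drawn here, read from left to right, is a loss of carbon dioxide from a 1,3,4-oxathiazol-2-one to a nitrile sulfide.

Now the geometry of the saddle point, as the forecaster pictured it. The forecaster argued that S2-C8 would be the weaker and longer bond of the two, and it expected that bond to stretch the more. The forecaster assumed that C3-O1 would be the stronger and shorter bond, and it expected that bond to stretch moderately. The forecaster reasoned from the normal ring length of each bond to a figure for each at the transition state. The forecaster concluded that the product dipole would be only partly formed there, and it expected a central transition state.

Let us take the carbon-oxygen bond of the ring. The optimised reactant has a C3-O1 distance of 1.37 Å at the reactant end of the path. The saddle point has a C3-O1 distance of 2.05 Å at the transition state. The forecast of 1.95 Å for C3-O1 came out 0.10 Å too short, which counts as a hit.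

We move across the ring to sulfur. Here the optimised reactant has an S2-C8 distance of 1.79 Å at the reactant end of the path. The saddle point has an S2-C8 distance of 2.20 Å at the transition state. The forecast of 2.35 Å for S2-C8 came out 0.15 Å too long, which counts as a hit. But the guess that S2-C8 would stretch the more does not hold: C3-O1 lengthens more.

Lengths alone leave the bonding open, so we agree on terms: by bond order is meant the Wiberg bond order in the IAO basis, by charge the IAO charge, at B3LYP-D3(BJ)/def2-SVP. The saddle point carries a bond order of 0.27 for C3-O1 at the transition state beside a bond order of 0.52 for S2-C8. For the links that stay in place, the same structure has a bond order of 2.22 for C3-N6 and a bond order of 1.55 for C8-O1.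

We write the atoms of the carbon dioxide unit next to each other on the board. The reactant has 0.37 e on C8 at the reactant end of the path and -0.30 e on O1. The saddle point has 0.52 e on C8 at the transition state and -0.43 e on O1.

How far along is each breaking bond? C3-O1 stands at 74% of its change in bond order, and S2-C8 stands at 50% of its change in bond order. On average the two breaking bonds stand at 62% of their change in bond order. The blind forecast that the transition state would be central does not hold: the transition state is late.

That leaves the energies, and what follows is free energy (low modes after Grimme, 1 atm) at ωB97M-V/def2-TZVP on geometries from B3LYP-D3(BJ)/def2-SVP in the gas phase wherever nothing else is named, with each barrier counted from the reactant at its lowest located minimum. For the two sides of the board, the calculation gives a reaction energy in free energy (low modes after Grimme, 1 atm) between the separate, relaxed molecules of the two sides at ωB97M-V/def2-TZVP//B3LYP-D3(BJ)/def2-SVP in the gas phase that comes to 7.9 kcal/mol.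

Now for the climb itself: on the geometries optimised at B3LYP-D3(BJ)/def2-SVP, the saddle point's and those of the minima on both sides, the barrier in free energy (low modes after Grimme, 1 atm) above the reactant at its lowest located minimum in the gas phase comes to 31.3 kcal/mol at B3LYP-D3(BJ)/def2-SVP, 30.7 kcal/mol at B3LYP-D3(BJ)/def2-TZVP, 37.4 kcal/mol at PBE0-D3(BJ)/def2-SVP, 35.6 kcal/mol at ωB97X-D/6-311+G(d,p) and 39.0 kcal/mol at ωB97M-V/def2-TZVP. The blind forecast of 31.0 kcal/mol for the barrier in free energy (low modes after Grimme, 1 atm) above the reactant at its lowest located minimum at ωB97M-V/def2-TZVP//B3LYP-D3(BJ)/def2-SVP in the gas phase came out 8.0 kcal/mol too low.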